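The question is how the step `COC[C:1](=[O:5])[C:9]1=[C:4]([CH3:6])CCCC1>>COC/[C:1]([OH:5])=[C:9]1\CCCC[C:4]1=[CH2:6]` runs from the reactant end of its path to the product end.

Read the left side from the carbonyl group. C1 carries O5 by a double bond, and it also carries a methoxymethyl group and the ring carbon C9. C9 is joined by a double bond to its ring neighbour C4, and C4 bears the methyl carbon C6, which holds H6 among its three hydrogens. The carbocycle is a six-membered ring. Taken in sequence, C6, C4, C9, C1 and O5 form an unbranched chain in the drawing, with H6 on one end of it in the reactant and on the other end in the product.

The right side has the former H6 on O5, so H6-O5 forms and H6-C6 breaks. The drawing also moves the double bonds: C1-O5 drops to a single bond, C9-C1 rises to a double bond, C4-C9 drops to a single bond, and C6-C4 rises to a double bond. C6 becomes a methylene end on the ring carbon C4, and O5 becomes a hydroxyl group on C1. The methoxymethyl group and the four methylene groups of the ring take no part in the drawn changes.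

As drawn, from left to right, this step is a [1,5] sigmatropic shift of hydrogen from a methyl group, cis to the carbonyl group, to the oxygen of an enone or enal, giving a dienol.

Unless something else is named, an energy here is an electronic energy at B3LYP-D3(BJ)/def2-SVP in the gas phase and a barrier is counted from the minimum at the reactant end of the path. The charges are IAO charges and the bond orders are of Wiberg's kind, in the IAO basis.

The atom to watch is H6, which has C6 on one side and O5 on the other. The calculation finds that the point at 6% of the stretch of the path in which the bonds change has an electronic energy at B3LYP-D3(BJ)/def2-SVP in the gas phase of 9.1 kcal/mol above the minimum at the reactant end of the path, with 1.80 Å for H6-O5 (bond order 0.05), 1.10 Å for H6-C6 (0.88).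

Where does the transition state lie? 44% of the stretch of the path in which the bonds change lies before the transition state.

Is that position early or late? Early or late is judged here by the bond orders: on average the two forming and breaking bonds have come 56% of their way at the transition state (early under 40%, late over 60%), which makes it central; the place on the way, in per cent of the stretch, is a second measure. Along the path the bonds change in one stage.

How high is the barrier? The step has a barrier that comes to 27.8 kcal/mol in electronic energy above the minimum at the reactant end of the path at B3LYP-D3(BJ)/def2-SVP in the gas phase. The same step has a barrier that comes to 31.5 kcal/mol in electronic energy above the minimum at the reactant end of the path at ωB97M-V/def2-TZVP//B3LYP-D3(BJ)/def2-SVP in the gas phase.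

The bonds to read on the product side of the transition state are H6-O5 and H6-C6 again. Then the point at 73% of the stretch of the path in which the bonds change has an electronic energy at B3LYP-D3(BJ)/def2-SVP in the gas phase of 20.9 kcal/mol above the minimum at the reactant end of the path, with 1.00 Å for H6-O5 (bond order 0.71), 1.72 Å for H6-C6 (0.12).

From the point at 73% of that stretch the energy has 6.0 kcal/mol yet to fall to the minimum at the product end of the path. The step comes with a reaction energy that comes to 14.9 kcal/mol in electronic energy between the minima at the two ends of the path at B3LYP-D3(BJ)/def2-SVP in the gas phase.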